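Student: In `[H]/N=C/[CH:2]([CH:4]=O)/[CH:5]=[CH:3]\C>>[H]/N=C/[CH:2]=[CH:5]/[CH:3](C)[CH:4]=O`, what has to happen to the formyl group, and how high is the hill?

Begin with what the drawing shows. In the reactant `[H]/N=C/[CH:2]([CH:4]=O)/[CH:5]=[CH:3]\C`, C2 is a saturated carbon that carries three groups: the formyl carbon C4, the carbon of the imine group, and the alkene carbon C5. C5 is double-bonded to C3, and C3 bears a methyl group. In the product `[H]/N=C/[CH:2]=[CH:5]/[CH:3](C)[CH:4]=O`, C4 sits on C3, next to that methyl group, and the double bond stands between C2 and C5, directly beside the imine carbon.

Now list the bonds. C4-C2 breaks. C3-C4 forms. C5-C2 rises to a double bond. C3-C5 drops to a single bond. The atoms C2, C5, C3 and C4 make up a ring of four atoms at the saddle point, with the formyl carbon held between the two outer carbons of the three-carbon unit.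

What would one expect from the structures alone? The forecaster pictured the formyl fragment bridging the three-carbon unit, with both of its bonds to that unit stretched. The forecaster reasoned that the imine group on C2 would stabilise spin or charge there, so that the old bond should loosen readily. It therefore expected the breaking bond to have made the greater share of its change, while it guessed that this bond would still be the shorter of the two in distance. On the energy, the forecaster argued that breaking a carbon-carbon single bond with only partial compensation from the new one should be costly. The forecaster thought that a product with the imine conjugated to the new double bond would be the more stable side, and that this should take something off the barrier.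

Turn to the geometry of the saddle point. The calculation gives lengths of 2.15 Å for C3-C4 and 2.18 Å for C4-C2 at the transition state. For the forming bond, the forecast of 2.25 Å for C3-C4 came out 0.10 Å too long, which counts as a hit. For the breaking bond, the forecast of 2.05 Å for C4-C2 came out 0.13 Å too short, which counts as a hit.

Distances alone do not tell how much bonding remains, so a word on definitions: the bond orders are of Wiberg's kind, in the IAO basis and the charges are IAO charges, at B3LYP-D3(BJ)/def2-SVP on the data set's geometries. The formyl carbon holds on to both neighbours, with a C3-C4 bond order of 0.35 at the transition state and a C4-C2 bond order of 0.31. Within the three-carbon unit the calculation finds a C5-C2 bond order of 1.23 and a C3-C5 bond order of 1.30. On how far each of the two main bonds has come: C3-C4 has made 35% of its change in bond order, and C4-C2 has made 68% of its change in bond order. On the comparison of the two: the blind forecast that C4-C2 would be further along than C3-C4 at the transition state holds: C4-C2 is further along than C3-C4 at the transition state. As for where the saddle point stands between the two sides, on average the two forming and breaking bonds stand at 52% of their change in bond order at the transition state, and this is a central transition state.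

Is the migrating carbon charged differently from its two partners? The calculation gives a charge of 0.26 e on C4 at the transition state, set against a charge of -0.25 e on C2 and a charge of -0.15 e on C3.

Now the energies, and a convention for them: unless something else is named, an energy here is an electronic energy at B3LYP-D3/TZVP in the gas phase, and a barrier is counted from the reactant as the data set optimised it on its own. The energies are the RGD1 data set's own, at B3LYP-D3/TZVP; the set assigned the saddle point to this reaction with a trained classifier and reports no path followed from it at a DFT level; bond orders and charges are ours, at B3LYP-D3(BJ)/def2-SVP on the data set's geometries. For the forward step the calculation gives a barrier of 49.0 kcal/mol in electronic energy at B3LYP-D3/TZVP in the gas phase (above the reactant as the data set optimised it on its own). On that height, the blind forecast of 43.0 kcal/mol for the barrier in electronic energy at B3LYP-D3/TZVP in the gas phase (above the reactant as the data set optimised it on its own) came out 6.0 kcal/mol too low. Comparing the two sides, the calculation gives a reaction energy of -5.7 kcal/mol in electronic energy at B3LYP-D3/TZVP in the gas phase (between the molecules of the two sides, each as the data set optimised it on its own). For the way back the calculation gives a reverse barrier of 54.7 kcal/mol in electronic energy at B3LYP-D3/TZVP in the gas phase (above the product as the data set optimised it on its own).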